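What happens when `[CH2:9]=[CH:1][CH3:5]` meets `[H]/N=[C:2](/N)[NH:3]O`, and how far can reasoning from the structures alone take us?

The forecaster thought of a concerted group transfer of the ene type the moment it saw the structures. Let us keep that thought in mind and read what is drawn, slowly, one molecule at a time. Partner A is `[H]/N=[C:2](/N)[NH:3]O`, which bears C2 and N3, and partner B is `[CH2:9]=[CH:1][CH3:5]`, which bears C1, C5, H5 and C9. C2 is bonded to three nitrogen atoms, and N3 is the one that carries the hydroxyl group. In the other molecule C1 stands between C9 and C5. C1-C9 is the drawn double bond, and C5 is the methyl carbon that holds H5.

Now the changes. Two bonds form, C9-C2 and H5-N3, and two bonds break, N3-C2 and C5-H5. C5-C1 rises to a double bond, and C1-C9 drops to a single bond. The reacting atoms form a ring of six atoms at the transition state: H5, C5, C1, C9, C2 and N3. The products are `[H]/N=[C:2](/N)[CH2:9][CH:1]=[CH2:5]` and `[NH2:3]O`, and the second of these holds N3 and H5.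

From there the forecaster reasoned that breaking a carbon-nitrogen sigma bond and an allylic carbon-hydrogen bond in one step would be costly. It reasoned that the alkene was weakly activated and that the accepting carbon had no strong electron-withdrawing help. The developing carbon-carbon bond was expected to be long and poorly aligned with the hydrogen transfer. The forecaster guessed a figure for the barrier from these arguments. The forecaster judged the trade of bonds to be roughly balanced. It concluded that the transition state should be central. The forecaster pictured the hydrogen near the midpoint between carbon and nitrogen at such a transition state. It guessed one length for the stretched C5-H5 and another for the forming H5-N3.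

Now let us turn to the calculation, and begin with the geometry around the moving hydrogen. The optimised transition state has H5-N3 measuring 1.12 Å at the transition state. The forecast of 1.32 Å for H5-N3 came out 0.20 Å too long. The path ends with H5-N3 measuring 1.02 Å at the product end of the path.

Let us look at the carbon side of that same hydrogen. The path opens with C5-H5 measuring 1.10 Å at the reactant end of the path. The saddle point has C5-H5 measuring 1.74 Å at the transition state. The forecast of 1.38 Å for C5-H5 came out 0.36 Å too short.

The heavy atoms come next. The path starts with N3-C2 measuring 1.41 Å at the reactant end of the path, and the saddle point has N3-C2 measuring 1.51 Å at the transition state. The new carbon-carbon contact appears as C9-C2 measuring 2.27 Å, and the path closes with C9-C2 measuring 1.53 Å at the product end of the path.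

Now you will want to know the height of the climb. What follows is electronic energy at ωB97M-V/def2-TZVP on geometries from B3LYP-D3(BJ)/def2-SVP in the gas phase wherever nothing else is named, with each barrier counted from the separated molecules. The climb appears as a 57.2 kcal/mol barrier in electronic energy above the separated molecules at B3LYP-D3(BJ)/def2-SVP in the gas phase. Next comes a 67.0 kcal/mol barrier in electronic energy above the separated molecules at ωB97M-V/def2-TZVP//B3LYP-D3(BJ)/def2-SVP in the gas phase. The blind forecast of 42.0 kcal/mol for the barrier in electronic energy above the separated molecules at ωB97M-V/def2-TZVP//B3LYP-D3(BJ)/def2-SVP in the gas phase came out 25.0 kcal/mol too low. Between the two sides of the reaction the calculation places a reaction energy of 4.1 kcal/mol in electronic energy between the separate, relaxed molecules of the two sides at ωB97M-V/def2-TZVP//B3LYP-D3(BJ)/def2-SVP in the gas phase.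

How is the energy at the saddle point shared between the two molecules? The electronic distortion energy of partner B at B3LYP-D3(BJ)/def2-SVP in the gas phase, 84.7 kcal/mol, is larger than that of partner A, 24.9 kcal/mol. Opposite these stands an electronic interaction energy of -52.3 kcal/mol between the two distorted partners at the transition state at B3LYP-D3(BJ)/def2-SVP in the gas phase.

Which pairing of frontier orbitals sits closer? The gap from the HOMO of partner A to the LUMO of partner B at B3LYP-D3(BJ)/def2-SVP, 6.6 eV, is smaller than the gap from the HOMO of partner B to the LUMO of partner A at B3LYP-D3(BJ)/def2-SVP, 7.8 eV. The charges give the direction of flow between the molecules, and they need a definition. By bond order is meant the Wiberg bond order in the IAO basis, by charge the IAO charge, at B3LYP-D3(BJ)/def2-SVP. Partner A has given up 0.14 e of charge at the transition state, and partner B has taken up 0.14 e of charge at the transition state. The migrating hydrogen pairs 0.15 e on H5 at the reactant end of the path with 0.27 e on H5 at the transition state.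

That leaves the look of the transition state, so let us go through the bonds in pairs. The two forming bonds show C9-C2 with a bond order of 0.29 and H5-N3 with a bond order of 0.66. The two breaking bonds show N3-C2 with a bond order of 0.86 and C5-H5 with a bond order of 0.19. The carbon chain of the alkene shows C5-C1 with a bond order of 1.48 and C1-C9 with a bond order of 1.42.

Put on a common scale, C9-C2 stands at 30% of its change in bond order, and H5-N3 stands at 72% of its change in bond order. On the same scale, N3-C2 stands at 20% of its change in bond order, and C5-H5 stands at 80% of its change in bond order. Along the path the bonds change in one stage, and the step has a synchronicity of 0.66 at the transition state. On average the four forming and breaking bonds stand at 50% of their change in bond order at the transition state. The blind forecast that the transition state would be central holds: this is a central transition state.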